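In `c1ccc([C:8]#[N+:1][CH2-:7])cc1.[CH2:6]=[CH2:9]>>c1ccc([C:8]2=[N:1][CH2:7][CH2:9][CH2:6]2)cc1`, a phenyl ring sits on C8, two hydrogens sit on C7, N1 stands between these two carbons, and C6 and C9 bear two hydrogens each. The step drawn here, read from left to right, is a 1,3-dipolar cycloaddition of a nitrile ylide to an alkene. The nitrile ylide `[CH2-:7][N+:1]#[C:8]c1ccccc1` is drawn as an open chain of C8, N1 and C7: C8 has a triple bond to N1, which bears a formal positive charge, and a single bond joins N1 to C7, which bears a formal negative charge. Its partner `[CH2:6]=[CH2:9]` is ethene, two methylene units, C6 and C9, joined by a double bond. The product `c1ccc([C:8]2=[N:1][CH2:7][CH2:9][CH2:6]2)cc1` is a neutral molecule with a five-membered ring made up of C8, N1, C7, C9 and C6, one nitrogen and four carbons. Two bonds are new on the product side: C8-C6 and C7-C9. C6-C9 drops to a single bond. The triple bond at N1 is drawn as a double bond in the product, and both formal charges are gone from the drawing. No bond of the two starting molecules is gone altogether. In the ring, C8 bears the phenyl ring and no hydrogen, while C7, C9 and C6 are methylene units. The comparison is of electronic energies in the gas phase; only the level of the energy changes: the geometries are those of B3LYP-D3(BJ)/def2-SVP; a reaction energy is the difference between the separate, relaxed molecules of the two sides. From B3LYP-D3(BJ)/def2-SVP to ωB97M-V/def2-TZVP this step's reaction energy goes from -74.0 kcal/mol to -79.4 kcal/mol, a shift of -5.4 kcal/mol. Within the class, over 262 counted steps, the median shift is -6.6 kcal/mol and eight of ten fall between -7.9 kcal/mol and -5.8 kcal/mol; this step, one of those counted, lies over that span. As to a further step of the class, the estimate of the reaction energy at ωB97M-V/def2-TZVP is the value at B3LYP-D3(BJ)/def2-SVP less 6.6 kcal/mol, with a margin of 1.3 kcal/mol, that span's farthest reach from its median; the margin tells how well the one level can stand in for the other in this class, not how accurate either is. This step by the rule: -74.0 kcal/mol less 6.6 kcal/mol comes to -80.6 kcal/mol, where ωB97M-V/def2-TZVP gives -79.4 kcal/mol, a gap of 1.2 kcal/mol, inside the margin; since the margin is the span's longer side, a step beyond the end nearer the median can still lie inside it.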